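`C=[C:4](C)[C:3](=[O:2])[C:1](=O)O`

C1-C4 forms in the reaction `C=[C:4](C)[C:3](=[O:2])[C:1](=O)O>>[O+:2]#[C-:3].C=[C:4](C)[C:1](=O)O`. C3-C1 and C3-C4 break. A class here gathers steps in which the same bonds change; in this step a carbon-carbon bond forms, two carbon-carbon bonds break and a carbon-oxygen double bond becomes a triple bond; its fellow members are steps that start from one molecule, from two public data sets, recomputed here. Membership goes by the changing bonds and by which of them share an atom, not by what else the molecule bears; the largest member has 10 non-hydrogen atoms. The reactant is an alpha-keto acid in which the ketone carbon C3 stands between the alkene carbon C4 and the carboxylic acid carbon C1. C3 bears O2 by a double bond, and its two single bonds go to C1 and C4. C4 bears a methyl group and, by its carbon-carbon double bond, a methylene end. C1 bears a carbonyl oxygen and a hydroxyl group. None of the three carbons C1, C3 and C4 bears a hydrogen atom. The two bonds that break both end at C3, and O2 is then the one partner that C3 keeps. At the saddle point three of the four labelled atoms form a ring, and the other labelled atom lies outside it. Two molecules result. One is carbon monoxide, in which C3-O2 rises to a triple bond, drawn with a formal negative charge on C3 and a formal positive charge on O2. The other is methacrylic acid, whose new C1-C4 bond joins the carboxylic acid carbon to the alkene carbon. In this class one molecule passes through the saddle point; level, geometries and harmonic frequencies: B3LYP-D3(BJ)/def2-SVP; an ideal gas, 298.15 K, 1 atm; barriers count from the minimum at the reactant end of the path. The Gibbs free energy of activation is the electronic barrier plus the changes in zero-point energy and thermal enthalpy, plus the entropy term, which is minus the temperature times the change in entropy. For this step the calculation gives 71.7 kcal/mol in electronic energy and 69.1 kcal/mol in free energy: its correction is -2.6 kcal/mol. In the 36 steps counted for this class the median correction is -3.1 kcal/mol, four in five from -4.4 kcal/mol to -2.2 kcal/mol; this step's correction lies inside that range. The rule to carry over: electronic barrier less 3.1 kcal/mol gives the barrier in free energy, within 1.3 kcal/mol for at least four in five counted steps. 71.7 kcal/mol less 3.1 kcal/mol leaves 68.6 kcal/mol; computed: 69.1 kcal/mol; the gap, 0.5 kcal/mol, lies inside the margin.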